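The bonds that form and break in this step lie in a ring of five reacting atoms at the saddle point, and the drawing names them: `O=[S@:5](c1ncco1)[O:3][CH2:9][C:8]#[CH:7]>>O=[S@@:5](c1ncco1)([CH:7]=[C:8]=[CH2:9])=[O:3]`. Going round that ring, the atoms are S5, O3, C9, C8 and C7. What can be read off the two sides before any calculation enters? On the left, S5 carries O3, O3 carries the methylene carbon C9, C9 is joined to C8, and C8 is joined to the end carbon C7. On the right, C7 is bonded to S5, and C9 has lost O3. So C7-S5 forms and C9-O3 breaks in the same step. C8-C9 rises to a double bond, and O3-S5 rises to a double bond. C7-C8 is drawn triple on the left and double on the right.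

As drawn, from left to right, this step is a [2,3] rearrangement of a propargyl sulfinate to an allenyl sulfone.

Before any height is trusted, two things have to be known: where the structures came from and which energies were put on them. The saddle point and the minima on both sides were optimised at B3LYP-D3(BJ)/def2-SVP in gas phase, and each other level is a single point on those structures. The level is B3LYP-D3(BJ)/def2-SVP in the gas phase and the energies are given in electronic energy, unless something else is named; a barrier is counted from the reactant at its lowest located minimum. How high is the barrier at each level? In the calculation, keeping the structures of the saddle point and of the minima on both sides as B3LYP-D3(BJ)/def2-SVP gave them, the barrier in electronic energy above the reactant at its lowest located minimum in the gas phase is 34.1 kcal/mol at B3LYP-D3(BJ)/def2-SVP, 33.7 kcal/mol at B3LYP/6-31G(d), 28.3 kcal/mol at B3LYP-D3(BJ)/def2-TZVP, 36.2 kcal/mol at M06-2X/6-31G(d), 22.9 kcal/mol at PBE0-D3(BJ)/def2-TZVP and 29.0 kcal/mol at ωB97X-D/def2-TZVP.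

What about the two ends of the path? Where does the product lie against the reactant at each level? The level of the geometry yields a -0.5 kcal/mol reaction energy at B3LYP-D3(BJ)/def2-SVP in the gas phase, in electronic energy, between the reactant and the product, each at its lowest located minimum. Next stands a -4.2 kcal/mol reaction energy at B3LYP/6-31G(d)//B3LYP-D3(BJ)/def2-SVP in the gas phase, in electronic energy, between the reactant and the product, each at its lowest located minimum, and then comes a -14.7 kcal/mol reaction energy at B3LYP-D3(BJ)/def2-TZVP//B3LYP-D3(BJ)/def2-SVP in the gas phase, in electronic energy, between the reactant and the product, each at its lowest located minimum. The calculation also returns a -1.5 kcal/mol reaction energy at M06-2X/6-31G(d)//B3LYP-D3(BJ)/def2-SVP in the gas phase, in electronic energy, between the reactant and the product, each at its lowest located minimum. The remaining two entries are a -18.1 kcal/mol reaction energy at PBE0-D3(BJ)/def2-TZVP//B3LYP-D3(BJ)/def2-SVP in the gas phase, in electronic energy, between the reactant and the product, each at its lowest located minimum and a -15.7 kcal/mol reaction energy at ωB97X-D/def2-TZVP//B3LYP-D3(BJ)/def2-SVP in the gas phase, in electronic energy, between the reactant and the product, each at its lowest located minimum.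

One question remains open for the barrier: how far, and in which direction, does each level stand from the level of the geometry? To begin, in electronic energy in the gas phase, the change from B3LYP-D3(BJ)/def2-SVP to B3LYP/6-31G(d)//B3LYP-D3(BJ)/def2-SVP moves the barrier, counted from the reactant at its lowest located minimum, by 0.4 kcal/mol, which counts as about the same. Next, in electronic energy in the gas phase, the change from B3LYP-D3(BJ)/def2-SVP to B3LYP-D3(BJ)/def2-TZVP//B3LYP-D3(BJ)/def2-SVP lowers the barrier, counted from the reactant at its lowest located minimum, by 5.8 kcal/mol. For the third level in turn, in electronic energy in the gas phase, the change from B3LYP-D3(BJ)/def2-SVP to M06-2X/6-31G(d)//B3LYP-D3(BJ)/def2-SVP raises the barrier, counted from the reactant at its lowest located minimum, by 2.1 kcal/mol. Then, in electronic energy in the gas phase, the change from B3LYP-D3(BJ)/def2-SVP to PBE0-D3(BJ)/def2-TZVP//B3LYP-D3(BJ)/def2-SVP lowers the barrier, counted from the reactant at its lowest located minimum, by 11.2 kcal/mol. Finally, in electronic energy in the gas phase, the change from B3LYP-D3(BJ)/def2-SVP to ωB97X-D/def2-TZVP//B3LYP-D3(BJ)/def2-SVP lowers the barrier, counted from the reactant at its lowest located minimum, by 5.1 kcal/mol.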